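Bonds to make and break in `CCC=[C:8]=[O:3].CC(C)[C:2](C)=[C:4]=O>>CC/C=[C:8]1\[O:3][C:4](=O)[C@@:2]1(C)C(C)C`: C2-C8 forms and C4-O3 forms. C2-C4 drops to a single bond, and C8-O3 drops to a single bond. Nothing breaks outright.

Now the partners, atom by atom. One ketene is `CCC=[C:8]=[O:3]`. Its chain ends in a carbon-carbon double bond to C8, and C8 carries a second double bond, to O3. C8 is therefore the central carbon of that ketene, and O3 is its oxygen. The other ketene is `C[C:2](=[C:4]=O)C(C)C`. Here C4 is the central carbon, doubly bonded to C2 and to an unlabelled oxygen. C2 is the substituted end, and it carries a methyl group and an isopropyl group.

Note that the two ketenes react through different pairs of atoms. The ethyl-bearing partner reacts through its carbon-oxygen double bond, C8 and O3. The other partner reacts through its carbon-carbon double bond, C2 and C4.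

Follow the atoms round `CC/C=[C:8]1\[O:3][C:4](=O)[C@@:2]1(C)C(C)C`: C8 is bonded to O3, O3 to C4, C4 to C2, and C2 to C8. The ring of this product has four atoms, three carbons and one oxygen. That is a beta-lactone.

Bookkeeping at each atom, as drawn. C8 keeps its double bond to the chain carbon, now outside the ring, and has single bonds to O3 and C2. C4 keeps its double bond to the unlabelled oxygen, now a carbonyl group, and has single bonds to C2 and O3. C2 ends up with four carbon neighbours: the methyl carbon, the isopropyl carbon, C4 and C8. It is a new stereocentre.

How high is the barrier to this ring closure?

No structure was relaxed in a solvent: each number there rests on single points at the gas-phase geometries and is set against the gas phase; energies are electronic, at B3LYP-D3(BJ)/def2-SVP, the barrier counted from the complex of the two partners; 0.5 kcal/mol or less counts as about the same. For this saddle point the calculation gives a barrier of 20.9 kcal/mol in the gas phase. In the conductor-like model acetonitrile lowers the barrier by 5.1 kcal/mol and toluene lowers it by 2.7 kcal/mol. In SMD acetonitrile lowers the barrier by 4.9 kcal/mol and toluene lowers it by 2.0 kcal/mol. The two continuum models part most for toluene: SMD gives a barrier 0.7 kcal/mol higher than the conductor-like model. The charges are IAO charges. The labelled atoms are C8 and O3 of the ethyl-bearing ketene and C2 and C4 of the other ketene, and at them C2-C8 forms, C4-O3 forms, C2-C4 drops to a single bond and C8-O3 drops to a single bond. The labelled atoms bear 0.13 e more charge, whatever its sign, at the transition state than at the reactant end of the path. Of every 100 steps computed alike whose labelled atoms bear over 0.10 e more charge, signs aside, at the transition state, acetonitrile in the conductor-like model lowers the barrier in 64, leaves it about the same in 20 and raises it in 16: this step is one of the 64 with the lower barrier; in SMD acetonitrile lowers this step's barrier.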